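Here is the step: `[Pd+:6]<-1([CH2:3][CH2:4]c2ccc([nH]2)C(=O)NC/C=C/c2[nH]c(nc2)N)<-[n:5]2ccc(C(C)(C)C)cc2-c2cc(cc[n:2]12)C(C)(C)C>>[PdH+:6]<-1<-2(<-[CH2:3]=[CH:4]1c1[nH]c(C(=O)NC/C=C/c3cnc([nH]3)N)cc1)<-[n:2]1c(cc(cc1)C(C)(C)C)-c1cc(C(C)(C)C)cc[n:5]21`. Start at the far end, at the amino group on the imidazole ring. An alkene leads from that ring to a methylene, then to the amide nitrogen, and the amide carbonyl sits on a pyrrole ring. The other side of the pyrrole carries C4, which holds H4 and leads to C3, a methylene bonded directly to Pd6. The ligands on Pd6 at the start include di-tert-butylbipyridine. N2 and N5 are its two ring nitrogens, and each pyridine ring carries a tert-butyl group. Behind the coordinates and energies stands a neural network potential named OrbMol v2. Arrows mark atoms through which ligands lend electrons to the metal, and neighbouring carbons with arrows are held side-on as one unit. What happens here is the loss of a beta hydrogen from a cationic palladium alkyl to the metal. Which atoms move? In the drawing Pd6-H4 forms while C4-H4 breaks; C4 joins Pd6 as part of the bound alkene. This is a single step of the cycle, from a complex treated as already formed.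

What holds H4 before it moves? At the start H4 and C4 are held by Pd6 in an agostic contact that is not drawn. What stands opposite what on Pd6? On Pd6, C3 lies opposite N2 at the start and the former H4 opposite N5 at the end; forms with the ligands rearranged were not examined. And what about the overall charge, and anything paired with it? The whole is a singly charged cation, treated without a counterion.

Now the shape. How far has H4 travelled? At the outset C4-H4 is 1.25 Å, at the top 1.67 Å; Pd6-H4 runs from 1.55 Å at the top to 1.52 Å at the finish. How does the metal keep hold of the carbons? At the outset Pd6-C4 is 2.26 Å, at the top 2.21 Å; at the top Pd6-C3 comes to 2.06 Å; it is 2.00 Å at the outset and 2.16 Å at the finish. What happens to the bond that becomes the alkene? C3-C4 is 1.48 Å at the outset, 1.42 Å at the top and 1.38 Å at the finish. Do N2 and N5 feel the change? At the outset Pd6-N5 is 2.08 Å, at the top 2.15 Å, at the finish 2.18 Å; Pd6-N2 is 2.14 Å at the outset, 2.12 Å at the top and 2.07 Å at the finish.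

Then the energies. OrbMol v2 approximates ωB97M-V/def2-TZVPD, and a small network taught at this level on like steps corrected the electronic energies. Zero-point energy is left out of the electronic energies, and a hydrogen moves in this step. The measure is gas-phase electronic energy, from the starting minimum. This step faces a 2.2 kcal/mol barrier. The path began from a single initial conformer. The step ends 2.3 kcal/mol below its start. One barrier of the step, forward or back, is near the error of the method.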